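In the reactant `C[NH:9][C:6]1(N)[NH:8][N:7]1[CH:4]=[C:2]=[NH:10]`, C6, N8 and N7 make up a three-membered ring. C6 carries two exocyclic nitrogen groups: a primary amino group and the methylamino nitrogen N9. N8 bears a hydrogen, and N7 is bonded to C4, the inner end of a cumulated chain that runs through C2 to the terminal imine nitrogen N10. In the product `[H]/[N:10]=[C:2](/[CH:4]=[N:7]\[C:6](N)=[N:8]/[H])[NH:9]C` the small ring is gone.

The comparison of the two drawings gives the bond changes. N9-C6 breaks and N9-C2 forms, so the methylamino group is handed from the ring carbon to the central carbon of the chain. N7-N8 breaks. C6-N8 rises to a double bond, C4-N7 rises to a double bond, and C2-C4 drops to a single bond. At the saddle point six of the seven labelled atoms form a ring, and one bond that changes only in its computed order lies outside it. The saddle point and the minima on both sides were optimised at B3LYP-D3(BJ)/def2-SVP; the other two levels enter as single points on those geometries.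

How high is the barrier for this transfer, and how far does the number differ between the three levels? As a convention for what comes next, energies are given in electronic energy at B3LYP-D3(BJ)/def2-SVP in the gas phase, unless something else is named, and a barrier is counted from the minimum at the reactant end of the path.

For the climb to the saddle point, on the geometries optimised at B3LYP-D3(BJ)/def2-SVP, the saddle point's and those of the minima on both sides, the barrier in electronic energy above the minimum at the reactant end of the path in the gas phase comes to 9.0 kcal/mol at B3LYP-D3(BJ)/def2-SVP, 18.2 kcal/mol at M06-2X/def2-TZVP and 16.8 kcal/mol at ωB97M-V/def2-TZVP.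

What does the step release once the ring has opened? The geometry's own level yields a reaction energy in electronic energy between the minima at the two ends of the path at B3LYP-D3(BJ)/def2-SVP in the gas phase that comes to -74.5 kcal/mol. The first of the single-point levels returns a reaction energy in electronic energy between the minima at the two ends of the path at M06-2X/def2-TZVP//B3LYP-D3(BJ)/def2-SVP in the gas phase that comes to -69.5 kcal/mol. The second has a reaction energy in electronic energy between the minima at the two ends of the path at ωB97M-V/def2-TZVP//B3LYP-D3(BJ)/def2-SVP in the gas phase that comes to -70.8 kcal/mol.

There remain the shifts of the barrier against the geometry's own level, taken in the same sequence of levels. Going from B3LYP-D3(BJ)/def2-SVP to M06-2X/def2-TZVP//B3LYP-D3(BJ)/def2-SVP, in electronic energy in the gas phase, raises the barrier, counted from the minimum at the reactant end of the path, by 9.3 kcal/mol. Going from B3LYP-D3(BJ)/def2-SVP to ωB97M-V/def2-TZVP//B3LYP-D3(BJ)/def2-SVP, in electronic energy in the gas phase, raises the barrier, counted from the minimum at the reactant end of the path, by 7.8 kcal/mol.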